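Student: When `[N-]=[N+]=O` adds across the triple bond of `C#Cc1ccccc1F`, which end of the three-atom molecule goes to which alkyne carbon?

Tutor: Let us start with what the drawings show. In `[N-:3]=[N+:2]=[O:6]`, N2 stands in the middle, N3 is the end atom with the formal negative charge, and O6 is the other end atom. In `Fc1ccccc1[C:4]#[CH:8]`, C4 carries the aromatic ring and C8 carries a hydrogen. That ring has its fluorine on the carbon next to the one joined to C4.

Each end atom has to bond to one alkyne carbon, and there are two ways of pairing them. In the first, N3-C4 and O6-C8 form, and the product is `Fc1ccccc1-[c:4]1[cH:8][o:6][n:2][n:3]1`. This path goes by the name substituted carbon at nitrogen. In the other, O6-C4 and N3-C8 form, and the product is `Fc1ccccc1-[c:4]1[cH:8][n:3][n:2][o:6]1`. This path goes by the name substituted carbon at oxygen. Both products have a five-membered ring made of C4, C8, N3, N2 and O6, and they differ in the order of those atoms.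

Now, what might one foresee from the structures alone? The forecaster reasoned that O6 should act as the electrophilic end and that N3 should act as the nucleophilic end, which is probably mistaken: in nitrous oxide the end nitrogen is usually the electrophilic end and the oxygen the nucleophilic one. It reasoned that the filled orbital of the alkyne should lean toward C8, and that the aromatic ring should help with positive charge building on C4. It judged that the ring and its fluorine should also leave C4 the more encumbered carbon. The forecaster argued that pairing O6 with C8 and N3 with C4 would suit all of this. The forecaster expected that the substituted carbon at nitrogen path would have the lower barrier.

Unless the sentence names something else, read every energy as electronic energy at ωB97M-V/def2-TZVP on geometries from B3LYP-D3(BJ)/def2-SVP in the gas phase and every barrier as measured from the separated molecules. The blind forecast that the substituted carbon at nitrogen path would have the lower barrier does not hold: the barrier in electronic energy above the separated molecules at ωB97M-V/def2-TZVP//B3LYP-D3(BJ)/def2-SVP in the gas phase on the substituted carbon at oxygen path, 29.3 kcal/mol, and that on the substituted carbon at nitrogen path, 29.9 kcal/mol, are about the same.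

Let us walk each path to its transition state, where the reacting atoms form a ring of five atoms. Take the pairing of N3 with C4 and O6 with C8 to begin with. Its optimised structure has 2.04 Å for O6-C8 and 2.09 Å for N3-C4 at the transition state of the substituted carbon at nitrogen path. Then take the pairing of O6 with C4 and N3 with C8. Here the optimised structure has 2.26 Å for O6-C4 and 1.95 Å for N3-C8 at the transition state of the substituted carbon at oxygen path.

How do the two barriers stand against each other? The barrier in electronic energy above the separated molecules at ωB97M-V/def2-TZVP//B3LYP-D3(BJ)/def2-SVP in the gas phase of the substituted carbon at nitrogen path and that of the substituted carbon at oxygen path lie 0.6 kcal/mol apart, which counts as about the same. The substituted carbon at oxygen path and the substituted carbon at nitrogen path lie too close to name a winner.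

Next, what sets the two transition states apart? We need one convention for this: bond orders are Wiberg bond orders in the IAO basis, at B3LYP-D3(BJ)/def2-SVP. How far have the forming bonds come at each saddle point? The mean share of their change in bond order that the two forming bonds have made at the transition state of the substituted carbon at oxygen path, 26%, and that at the transition state of the substituted carbon at nitrogen path, 28%, are about the same. The transition state is early in both paths.

And how evenly do the two forming bonds share the work? The synchronicity at the transition state of the substituted carbon at nitrogen path, 0.97, is larger than that at the transition state of the substituted carbon at oxygen path, 0.74. At the transition state of the substituted carbon at nitrogen path, N3-C4 and O6-C8 are about equally far along.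

What about the two ends of the journey, the products? The reaction energy in electronic energy between the separate, relaxed molecules of the two sides at ωB97M-V/def2-TZVP//B3LYP-D3(BJ)/def2-SVP in the gas phase on the substituted carbon at oxygen path, -47.1 kcal/mol, and that on the substituted carbon at nitrogen path, -47.0 kcal/mol, are about the same.

For a last look at the barriers, the barrier in electronic energy above the separated molecules at B3LYP-D3(BJ)/def2-SVP in the gas phase on the substituted carbon at nitrogen path, 25.4 kcal/mol, is higher than that on the substituted carbon at oxygen path, 23.3 kcal/mol.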